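Let us begin at the reactant end of the path, with every bond still as drawn. Here is the whole reaction: `C[N+:5](=[CH2:1])[N-:7]C(=O)c1ccccc1.CO[C:4]#[CH:9]>>CO[C:4]1=[CH:9][CH2:1][N:5](C)[N:7]1C(=O)c1ccccc1`. As drawn, from left to right, this step is a 1,3-dipolar cycloaddition of an azomethine imine to an alkyne.

Take the azomethine imine, `C[N+:5](=[CH2:1])[N-:7]C(=O)c1ccccc1`. You see C1 as a methylene end, doubly bonded to N5. N5 carries a methyl group and a formal positive charge. N7 is joined to N5, and it carries the benzoyl group and a formal negative charge. Now the alkyne, `CO[C:4]#[CH:9]`. C4 carries the methoxy group, C9 carries a hydrogen, and a triple bond joins the two.

Next, look at the product, `CO[C:4]1=[CH:9][CH2:1][N:5](C)[N:7]1C(=O)c1ccccc1`. That molecule holds a five-membered ring. Walk round it and you pass C4, C9, C1, N5 and N7, and then you are back at C4. You can read the changes straight off the drawing. Two new bonds form, C1-C9 and N7-C4. C1-N5 drops to a single bond, and C9-C4 goes from a triple bond to a double bond. The methyl group stays on N5, the benzoyl group on N7 and the methoxy group on C4.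

Now we need two conventions for the walk along the path. Energies are given in electronic energy at B3LYP-D3(BJ)/def2-SVP in the gas phase and a barrier is counted from the complex of the two partners, unless something else is named. Also, by bond order is meant the Wiberg bond order in the IAO basis, by charge the IAO charge.

Where on the path does the transition state lie? The transition state is reached at 23% of the stretch of the path in which the bonds change. Put your eye on C1 and C9, then on N7 and C4. The point at 23% of the stretch of the path in which the bonds change has an electronic energy at B3LYP-D3(BJ)/def2-SVP in the gas phase of 7.4 kcal/mol above the complex of the two partners, with 2.11 Å for C1-C9 (bond order 0.36), 2.64 Å for N7-C4 (0.14).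

How high is the barrier? The calculation gives a 7.4 kcal/mol barrier at B3LYP-D3(BJ)/def2-SVP in the gas phase, in electronic energy, above the complex of the two partners. Beside it, you have an 11.0 kcal/mol barrier at ωB97M-V/def2-TZVP//B3LYP-D3(BJ)/def2-SVP in the gas phase, in electronic energy, above the complex of the two partners.

How far have the two forming bonds moved at the transition state? At the transition state the two forming bonds stand, on average, at 23% of their change in bond order; under 40% counts as early and over 60% as late, so it is early; the per cent of the stretch measures something else, the place on the way. Which of the two has come further there? At the transition state, C1-C9 is further along than N7-C4.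

Do C1-C9 and N7-C4 change together or one after the other? Along the path C1-C9 changes before N7-C4. You can put a place on each of them. C1-C9 reaches half of its change at 31% of the stretch of the path in which the bonds change, and N7-C4 reaches half of its change at 65% of that stretch. The path has a single stage.

Now return to the same four atoms, C1 and C9, N7 and C4. The point at 99% of the stretch of the path in which the bonds change has an electronic energy at B3LYP-D3(BJ)/def2-SVP in the gas phase of 46.8 kcal/mol below the complex of the two partners, with 1.51 Å for C1-C9 (bond order 1.01), 1.57 Å for N7-C4 (0.92). The path goes on beyond the point at 99% of that stretch: the energy there is still 13.2 kcal/mol above the minimum at the product end of the path. In the calculation, the step has a reaction energy of -60.0 kcal/mol at B3LYP-D3(BJ)/def2-SVP in the gas phase, in electronic energy, between the minima at the two ends of the path.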